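`COC[C:7]1=[C:4](C(F)(F)F)[C@@H:6]2CC[C@H:8]1[C:3]2=[O:1]>>COC[C:7]1=[CH:8]CC[CH:6]=[C:4]1C(F)(F)F.[C-:3]#[O+:1]`

`CCC[C:7]1=[C:4](C(F)(F)F)[C@H:6]2CC[C@@H:8]1[C:3]2=[O:1]>>CCC[C:7]1=[CH:8]CC[CH:6]=[C:4]1C(F)(F)F.[C-:3]#[O+:1]`

The two reactions shown share their class: either one, taken from left to right as drawn, is a cheletropic loss of carbon monoxide from a cyclic ketone to a diene.

One group separates the two: the methoxymethyl member carries a methoxymethyl group on C7, and the propyl member carries a propyl group on the same atom. In both groups a methylene carbon is bonded to C7; the next position along the chain is an oxygen in the methoxymethyl member and a methylene carbon in the propyl member. The left-hand side of each reaction is one bicyclic ketone. Its carbonyl carbon C3 is bonded to C6 and to C8, C4 and C7 share a double bond, C6 is bonded to C4, and C8 is bonded to C7. The right-hand side is two molecules: a six-membered ring bearing a diene, and carbon monoxide, made of C3 and O1. Two bonds break, C6-C3 and C8-C3. C6-C4 rises to a double bond, C7-C8 rises to a double bond, and C4-C7 drops to a single bond. C3-O1, a double bond on the left-hand side, is a triple bond on the right-hand side. On the left-hand side the varied group stands on C7 of the C4-C7 double bond, next to C8, the atom bonded to C3. On the right-hand side it stands on C7 of the C7-C8 double bond, next to C4.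

Both reaction energies are defined alike: the difference between the separate, relaxed molecules of the two sides, with the left-hand side subtracted; lower means further towards the negative; at 1.0 kcal/mol or less apart, two reaction energies are too close to call; the structures of reactants and products were optimised once, at B3LYP-D3(BJ)/def2-SVP, and both levels use them; only the level changes; the reaction energies stay electronic and in the gas phase.

The reaction energies at B3LYP-D3(BJ)/def2-SVP are 11.5 kcal/mol (the methoxymethyl member) and 12.3 kcal/mol (the propyl member), 0.8 kcal/mol from each other: no lower member is named.

At ωB97M-V/def2-TZVP the reaction energy of the methoxymethyl member is 7.8 kcal/mol and that of the propyl member 8.9 kcal/mol; the two differ by 1.1 kcal/mol, with the methoxymethyl member the lower.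

The difference, the propyl member's reaction energy less the methoxymethyl member's, is itself a reaction energy: that of a formal exchange, the propyl member's reaction run forwards and the methoxymethyl member's run backwards.

Putting ωB97M-V/def2-TZVP in place of B3LYP-D3(BJ)/def2-SVP shifts the methoxymethyl member's reaction energy by -3.7 kcal/mol and the propyl member's by -3.4 kcal/mol; with its sign, the difference is +0.8 kcal/mol before and +1.1 kcal/mol after the change, 0.3 kcal/mol apart.

The count for this class covers 320 pairs built from 264 reactions: this change of level shifts a reaction energy by 4.5 kcal/mol and the difference within a pair by 0.5 kcal/mol, median sizes; in eight pairs out of ten the difference changes by at most 1.1 kcal/mol; a lower member is named at B3LYP-D3(BJ)/def2-SVP in 192 pairs; at ωB97M-V/def2-TZVP that member stays lower in 148, gives way in none, and the call is too close in 44; this pair was itself counted.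

On a further pair from this class, take the difference as it stands at B3LYP-D3(BJ)/def2-SVP and use that value at ωB97M-V/def2-TZVP: eight pairs out of ten stay within 1.1 kcal/mol; the lower member stays the lower in 148 of 192 pairs that can be ranked; single reaction energies are shifted at least twice as much, 4.5 kcal/mol against 0.5 kcal/mol in the median; what is measured is the change of level, not the error of either level.

This pair: a change of 0.3 kcal/mol in the difference, within the 1.1 kcal/mol that covers eight pairs in ten; and a ranking is possible at ωB97M-V/def2-TZVP (the methoxymethyl member lower) but not at B3LYP-D3(BJ)/def2-SVP.

How often such an estimate holds was counted on some computed cases of the class; for further cases it may hold less often.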